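The forecaster thought first of a shift of one group across a carbon-carbon double bond. In `C=[C:7](N)[C:8]([OH:9])=[C:6](C)C` the aminovinyl group is attached through C7 to C8, the carbon that bears the hydroxyl group. Next to C8 stands C6, which carries two methyl groups. In `[H]/[O+:9]=[C-:8]\[C:6](C)(C)[C:7](=C)N` the aminovinyl group sits on C6 instead. The bond C8-C7 breaks and the bond C7-C6 forms.

What is left at each carbon afterwards? C6 has four single bonds to carbon in the product as drawn. C8 keeps only O9 and C6 as neighbours and is drawn with a negative formal charge, next to a positive one on O9. The forecaster reasoned that such a divalent carbon would cost a great deal of energy to make from a closed-shell enol. It therefore expected the step to run strongly uphill.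

Where would the saddle point lie on such a path? The forecaster reasoned that a strongly uphill step should have its transition state close to the product side. It pictured C7 bridging C8 and C6 in a ring of three atoms. It expected the new bond to C6 to be already short there, and it expected the old bond to C8 to be considerably stretched.

How high would the barrier be? The forecaster argued that the reverse step should be easy. It concluded that the forward barrier would be the reaction energy with a small addition on top. It thought that the migrating group, the methyl groups and the hydroxyl oxygen could soften the cost, but it held that they could not remove it.

Now to the geometry that the calculation gives. The reacting atoms C6, C7 and C8 do form a ring of three atoms at the saddle point, and the calculation finds a single imaginary frequency of 467i cm-1 there. The migrating carbon starts with C8-C7 at 1.49 Å at the reactant end of the path. At the saddle point the calculation places C7-C6 at 1.78 Å and C8-C7 at 1.75 Å at the transition state. The new bond ends with C7-C6 at 1.54 Å at the product end of the path.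

How far have the two bonds changed at that point? A word on the measures comes before the answer: the charges are IAO charges and the bond orders are of Wiberg's kind, in the IAO basis, at B3LYP-D3(BJ)/def2-SVP. The calculation gives a bond order of 0.56 for C7-C6 at the transition state and a bond order of 0.59 for C8-C7. Counted as progress, C7-C6 stands at 58% of its change in bond order, and C8-C7 stands at 42% of its change in bond order. As for the two bonds as a pair, on average the two forming and breaking bonds stand at 50% of their change in bond order.

What happens to the two bonds that stay in place? The calculation gives a bond order of 1.23 for C8-C6 and a bond order of 1.16 for C8-O9. The carbon that is left behind carries a charge of 0.17 e on C8 at the reactant end of the path, and then a charge of -0.03 e on C8 at the transition state.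

What does the path as a whole look like? According to the calculation, the path has a single stage.

The energies need their convention: unless something else is named, an energy here is an electronic energy at M06-2X/def2-TZVP on geometries from B3LYP-D3(BJ)/def2-SVP in the gas phase, and a barrier is counted from the minimum at the reactant end of the path. For the step from end to end the calculation gives a reaction energy of 50.3 kcal/mol in electronic energy between the minima at the two ends of the path at M06-2X/def2-TZVP//B3LYP-D3(BJ)/def2-SVP in the gas phase. For the climb to the saddle point it gives a barrier of 71.6 kcal/mol in electronic energy above the minimum at the reactant end of the path at M06-2X/def2-TZVP//B3LYP-D3(BJ)/def2-SVP in the gas phase.

The guesses can now be taken one at a time. On the height of the climb, the blind forecast of 60.0 kcal/mol for the barrier in electronic energy above the minimum at the reactant end of the path at M06-2X/def2-TZVP//B3LYP-D3(BJ)/def2-SVP in the gas phase came out 11.6 kcal/mol too low.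

On the place of the saddle point along the path, the blind forecast that the transition state would be late does not hold: the saddle point is central.

On the forming bond, the blind forecast of 1.70 Å for C7-C6 at the transition state came out 0.08 Å too short, which counts as a hit.

On the breaking bond, the forecast of 2.05 Å for C8-C7 came out 0.30 Å too long.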